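How far along its path does the saddle point of this step lie, and does the step go with the others of its class?

Let us begin at the reactant end of the path, before any bond has started to change, and take the step as drawn: `CN(C)[C@H]1C[C@H:7]2[CH:9]=[N:1][C@:4]1(C)[N:3]=[N:5]2>>CN(C)[C@H]1C[CH:7]=[CH:9][N:1]=[C:4]1C.[N:5]#[N:3]`. The step drawn here, read from left to right, is a retro-Diels-Alder loss of dinitrogen from the bicyclic adduct of an azine and an alkene.

The reactant `CN(C)[C@H]1C[C@H:7]2[CH:9]=[N:1][C@:4]1(C)[N:3]=[N:5]2` is one molecule with two bridgehead atoms, C4 and C7, and three bridges of two atoms each running between them. One bridge, read from C4, is N3 and N5, joined by a double bond, with N5 reaching C7. Another runs from C4 through N1 to C9 and on to C7, and C9-N1 is drawn as a double bond. The third bridge holds two saturated carbons: a methylene group attached to C7, and a carbon with a dimethylamino group attached to C4.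

Now look at what each reacting atom bears. C4 carries a methyl group, and its neighbour on the third bridge carries the dimethylamino group. C7 carries one hydrogen and has the methylene group as its neighbour. C9 carries one hydrogen. N1, N3 and N5 carry no substituent.

Two bonds break in this step: C4-N3 and N5-C7. These are the two links that tie the nitrogen bridge to the rest of the molecule. With both of them broken, N3 and N5 leave as `[N:5]#[N:3]`, and N3-N5, drawn double in the reactant, is the triple bond of that molecule. What stays behind is `C[C:4]1=[N:1][CH:9]=[CH:7]C[C@@H]1N(C)C`, a single six-membered ring holding one nitrogen. Within that ring the double bonds have moved: C4-N1 rises to a double bond, C9-N1 drops to a single bond, and C7-C9 rises to a double bond. The carbon with the dimethylamino group is the one stereocentre drawn in the product, while C4 and C7, both drawn as stereocentres in the reactant, are drawn as stereocentres no longer.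

Counted from the minimum at the reactant end of the path, the energies are electronic, at B3LYP-D3(BJ)/def2-SVP in the gas phase; how far a bond has come is measured by the share made of its change in Wiberg bond order from end to end of the path. 6.6 kcal/mol up to the saddle point, -34.6 kcal/mol from end to end of the path. The saddle point in numbers: C4-N3 1.80 Å (bond order 0.58) and N5-C7 1.84 Å (bond order 0.57). At the saddle point the two breaking bonds have come 38% of their way on the mean; its class, 376 steps computed alike, has a median of 39%, with eight of ten from 36% to 42%: this step lies inside that span. Cut in two at their median reaction energy, -35.3 kcal/mol, these steps stand so: the more downhill half has its saddle points at a median of 38%, the other half at 39%: within a point of each other: in this class the two halves do not part; this step is of the less downhill half. Three classes computed alike, in the order of their median reaction energies, each with that median and with the median of how far the bonds have come at its saddle points: this step's class, 376 steps: -35.3 kcal/mol, 39%; a ring closure of an N-acyl nitrile imine to a 1,3,4-oxadiazole, 101 steps: -31.7 kcal/mol, 16%; a [2+2] cycloreversion of a cyclobutanone to a ketene and an alkene, 35 steps: +22.7 kcal/mol, 52%. In this step's class the bonds have come within 3 points of the class's median in eight of ten or more of the steps: so much to allow for on a next step of the class. At the more reliable ωB97M-V/def2-TZVP the median reaction energy for the ring closure of an N-acyl nitrile imine to a 1,3,4-oxadiazole would be about -41 kcal/mol in place of -31.7 kcal/mol.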